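`[CH3:4][OH:5].C[C:8](C)=[N:1]c1ccncc1>>[CH2:4]=[O:5].C[CH:8](C)[NH:1]c1ccncc1`: the forecaster thought at once that both hydrogens should migrate through one cyclic transition state. It reasoned that no catalyst or metal was there to offer another route. The forecaster thought that this should be an expensive route. As drawn, from left to right, this step is an uncatalysed transfer of two hydrogens from an alcohol to an imine. Partner A is `[CH3:4][OH:5]`, which bears H5, H4, C4 and O5, and partner B is `C[C:8](C)=[N:1]c1ccncc1`, which bears N1 and C8.

I read the drawing for myself before I go on. O5 bears H5 and C4 bears H4. C4 carries two more hydrogens, and the drawing leaves them in place. In partner B, N1 and C8 share a double bond. C8 carries two methyl groups. N1 carries a pyridyl ring. Nothing on the methyl groups or on the ring changes in the drawing. No charge is drawn on either partner. The products are `[CH2:4]=[O:5]` and `C[CH:8](C)[NH:1]c1ccncc1`. Two bonds break: H4-C4 and O5-H5. Two bonds form: H4-C8 and H5-N1. C4-O5 rises to a double bond. C8-N1 drops to a single bond. The changing bonds close on themselves: from O5 to C4, to H4, to C8, to N1, to H5 and back to O5. That is my inventory, and I commit to it.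

Now the forecaster's reasoning on the barrier. The two methyl groups on C8 should make that carbon a reluctant hydride acceptor. The forecaster reasoned that the pyridyl ring should lower the basicity of N1. It thought that the same ring should make C8 somewhat more electrophilic. It judged partner A a poor hydride donor, since only the oxygen lone pair should steady the charge at C4. The forecaster concluded that the groups around the reacting atoms should do little to help.

Then its reasoning on the shape of the passage. The forecaster assumed a roughly thermoneutral exchange of bonds. It inferred that the transition state should sit near the middle of the path. It concluded that the position should be central. It expected the hydride transfer to trail the proton transfer. It expected H4-C8 to be still long at that point. It expected O5-H5 to be already stretched.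

I keep all of that in mind and test it one item at a time. How far has H5 travelled from O5? The computed path opens with O5-H5 at 0.98 Å at the reactant end of the path. The optimised structure then has O5-H5 at 1.43 Å at the transition state. The forecast of 1.20 Å for O5-H5 was 0.23 Å too short. At the receiving end I see H5-N1 at 1.11 Å, and the path closes with H5-N1 at 1.02 Å at the product end of the path.

Now the other hydrogen, the one on carbon. Partner A starts out with H4-C4 at 1.11 Å at the reactant end of the path. The optimised geometry gives H4-C4 at 1.27 Å at the transition state. At the receiving carbon I read H4-C8 at 1.52 Å. The forecast of 1.40 Å for H4-C8 was 0.12 Å too short.

The geometry is settled for me. How high is the climb? The level is ωB97M-V/def2-TZVP//B3LYP-D3(BJ)/def2-SVP in the gas phase and the energies are given in electronic energy with zero-point energy, unless something else is named; a barrier is counted from the complex of the two partners. I look at the frontier orbitals of the two partners. The gap from the HOMO of partner A to the LUMO of partner B at B3LYP-D3(BJ)/def2-SVP, 6.6 eV, is smaller than the gap from the HOMO of partner B to the LUMO of partner A at B3LYP-D3(BJ)/def2-SVP, 7.9 eV. Next I ask what it costs to bend the partners into that geometry, and what they give back. The 71.2 kcal/mol of electronic energy to distort partner A, the 11.4 kcal/mol of electronic energy to distort partner B and the electronic interaction energy of -62.8 kcal/mol between them add up to the barrier of 19.8 kcal/mol in electronic energy above the separated molecules at B3LYP-D3(BJ)/def2-SVP in the gas phase. One figure remains for the climb. The calculation arrives at a barrier in electronic energy with zero-point energy above the complex of the two partners at ωB97M-V/def2-TZVP//B3LYP-D3(BJ)/def2-SVP in the gas phase that comes to 36.1 kcal/mol. The blind forecast of 38.0 kcal/mol for the barrier in electronic energy with zero-point energy above the complex of the two partners at ωB97M-V/def2-TZVP//B3LYP-D3(BJ)/def2-SVP in the gas phase was 1.9 kcal/mol too high, which counts as a hit. The step as a whole comes with a reaction energy in electronic energy with zero-point energy between the minima at the two ends of the path at ωB97M-V/def2-TZVP//B3LYP-D3(BJ)/def2-SVP in the gas phase that comes to -0.4 kcal/mol.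

One question remains: how far has each bond come at the top of the path? Charges are IAO charges and bond orders are Wiberg bond orders in the IAO basis, at B3LYP-D3(BJ)/def2-SVP. I compare the two forming bonds. The bond order of H4-C8 at the transition state, 0.32, is smaller than that of H5-N1, 0.64. I compare the two breaking bonds. The bond order of H4-C4 at the transition state, 0.59, is larger than that of O5-H5, 0.24. Now the two bonds between heavy atoms. The skeleton shows C4-O5 with a bond order of 1.33 at the transition state and C8-N1 with a bond order of 1.32. Progress next, for the bonds around H5. O5-H5 has made 72% of its change in bond order, and H5-N1 has made 71% of its change in bond order. Then the bonds around H4. H4-C4 has made 38% of its change in bond order, and H4-C8 has made 35% of its change in bond order. On average the four forming and breaking bonds stand at 54% of their change in bond order. The path has a single stage. The blind forecast that the transition state would be central holds: this is a central transition state.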